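The two partners carry their substituents on different atoms. In the ylide `CC[C:4]#[N+:6][CH2-:7]`, C4 bears an ethyl group and a triple bond to N6, while C7 is a bare methylene end with a formal negative charge beside the positive N6. In the alkyne `COC(=O)C[C:8]#[CH:9]`, C8 bears a methylene group that leads on to the methyl ester, and C9 bears a single hydrogen. One methylene carbon stands between the ester group and the triple bond. Each partner has a substituted end, C4 and C8, and an unsubstituted end, C7 and C9.

Both ends of the ylide must bond to the alkyne, and a five-membered ring closes that holds C4, N6, C7 and the two alkyne carbons. The partners can meet in two orientations. In the substituted carbon at substituted carbon path, `CC[C:4]#[N+:6][CH2-:7].COC(=O)C[C:8]#[CH:9]>>CC[C:4]1=[N:6][CH2:7][CH:9]=[C:8]1CC(=O)OC`, C4-C8 and C7-C9 form and give `CCC1=NCC=C1CC(=O)OC`. In the substituted carbon at unsubstituted carbon path, `CC[C:4]#[N+:6][CH2-:7].COC(=O)C[C:8]#[CH:9]>>CC[C:4]1=[N:6][CH2:7][C:8](CC(=O)OC)=[CH:9]1`, C4-C9 and C7-C8 form and give `CC[C:4]1=[N:6][CH2:7][C:8](CC(=O)OC)=[CH:9]1`. The two products differ in the ring position of the side chain: it stands on the carbon next to C4 in the former and on the carbon next to C7 in the latter.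

The forecaster reasoned that the ester group would stay out of conjugation with the triple bond. It thought that the alkyne would behave like a simple alkyl-substituted terminal alkyne. The forecaster argued that pairing C4 with C8 would set the ethyl group against the ester-bearing methylene in the forming bond. It reasoned that pairing C4 with C9 would keep these two substituents apart across the ring. The forecaster expected the frontier orbital of the ylide to be most developed on C4 and the acceptor orbital of the alkyne to be larger on C9. It judged that this orbital match should also place C4 on C9 and C7 on C8. The forecaster expected that the substituted carbon at unsubstituted carbon path would have the lower barrier, and it guessed a definite size for the gap.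

Here the level is ωB97M-V/def2-TZVP//B3LYP-D3(BJ)/def2-SVP in the gas phase, energies are told in electronic energy and a barrier is measured from the separated molecules, save where something else is named. As for the order of the two barriers, the blind forecast that the substituted carbon at unsubstituted carbon path would have the lower barrier does not hold: the barrier in electronic energy above the separated molecules at ωB97M-V/def2-TZVP//B3LYP-D3(BJ)/def2-SVP in the gas phase on the substituted carbon at unsubstituted carbon path, 8.0 kcal/mol, is higher than that on the substituted carbon at substituted carbon path, 5.5 kcal/mol. The blind forecast of 2.0 kcal/mol for the gap by which the substituted carbon at unsubstituted carbon path would lie below the other, both barriers taken in electronic energy above the separated molecules at ωB97M-V/def2-TZVP//B3LYP-D3(BJ)/def2-SVP in the gas phase, came out 4.5 kcal/mol too large.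

What remains is to follow each path to its transition state. The bond orders are of Wiberg's kind, in the IAO basis and the charges are IAO charges, at B3LYP-D3(BJ)/def2-SVP. Each saddle point is described by its two new carbon-carbon bonds. One shows lengths of 2.50 Å for C4-C8 and 2.44 Å for C7-C9 at the transition state of the substituted carbon at substituted carbon path. At the transition state of the substituted carbon at substituted carbon path, C7-C9 and C4-C8 are about equally far along. The other shows lengths of 2.44 Å for C4-C9 and 2.55 Å for C7-C8 at the transition state of the substituted carbon at unsubstituted carbon path. At the transition state of the substituted carbon at unsubstituted carbon path, C7-C8 and C4-C9 are about equally far along. Across the pair, the transition state is early in both paths.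

The two barriers can now be set side by side: the barrier in electronic energy above the separated molecules at ωB97M-V/def2-TZVP//B3LYP-D3(BJ)/def2-SVP in the gas phase of the substituted carbon at substituted carbon path lies 2.5 kcal/mol below that of the substituted carbon at unsubstituted carbon path. On this comparison, the substituted carbon at substituted carbon path is favoured over the substituted carbon at unsubstituted carbon path, of the paths computed. Next come the two products, and the reaction energy in electronic energy between the separate, relaxed molecules of the two sides at ωB97M-V/def2-TZVP//B3LYP-D3(BJ)/def2-SVP in the gas phase on the substituted carbon at unsubstituted carbon path, -98.2 kcal/mol, and that on the substituted carbon at substituted carbon path, -98.6 kcal/mol, are about the same.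

Turning to the charges at the two saddle points, the charge on C4 at the transition state of the substituted carbon at substituted carbon path, 0.02 e, is more negative than that at the transition state of the substituted carbon at unsubstituted carbon path, 0.05 e. On the alkyne carbons, one path carries -0.05 e on C8 at the transition state of the substituted carbon at substituted carbon path and -0.25 e on C9. The other carries -0.07 e on C8 at the transition state of the substituted carbon at unsubstituted carbon path and -0.24 e on C9.

A last pair of barriers comes from the method used for the geometries: the barrier in electronic energy above the separated molecules at B3LYP-D3(BJ)/def2-SVP in the gas phase on the substituted carbon at substituted carbon path, 2.5 kcal/mol, is lower than that on the substituted carbon at unsubstituted carbon path, 5.7 kcal/mol.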